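Which bonds have to be made and broken, and between which atoms, in `C[C:1]1=[C:5](Br)[CH2:7][C:2](=[O:4])[CH2:9]1>>C[C:1]([C:5](Br)=[CH2:7])=[CH2:9].[C-:2]#[O+:4]`?

The step drawn here, read from left to right, is a cheletropic loss of carbon monoxide from a cyclic ketone to a diene.

C7-C2 and C9-C2 are the two bonds that break, and they are the two ring bonds at the carbonyl carbon C2. C2 leaves with O4 as carbon monoxide, where the C2-O4 double bond of the ketone is drawn as a triple bond. The five-membered ring of the ketone, made up of C1, C5, C7, C2 and C9, opens to a chain of four carbons. In that chain, C7-C5 rises to a double bond and C1-C9 rises to a double bond, while C5-C1 drops to a single bond. C5 carries the bromine atom and C1 the methyl group. The methylene carbons C7 and C9 are the two ends of the diene.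

The structures are the gas-phase ones throughout, and a solvent model is laid on them in single-point calculations; barriers are heights above the reactant at its lowest located minimum; the barriers told here are electronic energies, all at B3LYP-D3(BJ)/def2-SVP. The barrier of this step is 56.1 kcal/mol in the gas phase, 58.2 kcal/mol in a conductor-like polarizable continuum model of acetonitrile; the shift with the change of medium is +2.1 kcal/mol. In the class as counted, 453 steps, this change of medium moves the barrier by +1.9 kcal/mol in the median; +1.0 kcal/mol to +2.4 kcal/mol covers eight of ten steps; this step, itself counted, lies within that span. Turning to a further step of this class, add 1.9 kcal/mol to its barrier in the gas phase to estimate the one in the conductor-like model of acetonitrile, the margin being 0.9 kcal/mol, the span's greatest distance from the median; the margin tells how well the one medium's barrier can stand in for the other's, nothing on the continuum model's accuracy. Taking this step as the case, 56.1 kcal/mol plus 1.9 kcal/mol is 58.0 kcal/mol; computed in the conductor-like model of acetonitrile, the barrier is 58.2 kcal/mol, a distance of 0.2 kcal/mol, inside the margin; with nothing added the gap would be 2.1 kcal/mol.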